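The first thought on seeing these two structures was of a chain, and of the hydrogen that has to travel along it: `CN(C)C(=O)[C:8](=[CH:4]/[CH:6]=[CH2:3])/[CH:7]=[CH:11]\[CH3:9]>>CN(C)C(=O)[C:8](/[CH:4]=[CH:6]\[CH3:3])=[CH:7]/[CH:11]=[CH2:9]`. What exactly is that chain? Read along the labels, it runs from the methyl carbon C9 through C11 and C7 to C8, which carries the dimethylamide group, and then through C4 and C6 to the methylene end C3. What has to change on it? H9-C9 breaks and H9-C3 forms; C9-C11, C7-C8 and C4-C6 rise to double bonds, and C11-C7, C8-C4 and C6-C3 drop to single bonds. The step drawn here, read from left to right, is a [1,7]-sigmatropic hydrogen shift.

How high should such a shift stand, judged from the drawing alone? The forecaster thought the chain long enough to coil. That coil should let the hydrogen bridge the two ends in a single concerted movement. The forecaster reasoned that a shift along so long a chain should be easier than one along a shorter chain. The forecaster judged that the dimethylamide group would neither strongly lower nor raise the barrier. The forecaster guessed a figure for the barrier from those thoughts. And the transition state? The forecaster reasoned that both sides were the same molecule, so the transition state should be central. The forecaster assumed that each partial bond to H9 would be stretched to one and the same length.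

What must be settled before any figure can be weighed? The terms of the count come next: barriers are counted from the reactant at its lowest located minimum; unless something else is named they are given in electronic energy, in the gas phase, at ωB97M-V/def2-TZVP//B3LYP-D3(BJ)/def2-SVP. Do the two ends of the step differ in energy? The calculation gives a reaction energy in electronic energy between the separate, relaxed molecules of the two sides at ωB97M-V/def2-TZVP//B3LYP-D3(BJ)/def2-SVP in the gas phase that comes to 0.0 kcal/mol. How high is the climb, and how much does the answer depend on the method? Keeping the structures of the saddle point and of the minima on both sides as B3LYP-D3(BJ)/def2-SVP gave them, the barrier in electronic energy above the reactant at its lowest located minimum in the gas phase is 21.7 kcal/mol at B3LYP-D3(BJ)/def2-SVP, 23.4 kcal/mol at B3LYP-D3(BJ)/def2-TZVP, 25.9 kcal/mol at M06-2X/6-311+G(d,p), 25.3 kcal/mol at ωB97X-D/6-311+G(d,p) and 27.8 kcal/mol at ωB97M-V/def2-TZVP. The blind forecast of 24.0 kcal/mol for the barrier in electronic energy above the reactant at its lowest located minimum at ωB97M-V/def2-TZVP//B3LYP-D3(BJ)/def2-SVP in the gas phase came out 3.8 kcal/mol too low.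

Does a continuum medium move that figure? Going from the gas phase to a conductor-like polarizable continuum model of acetonitrile at B3LYP-D3(BJ)/def2-SVP, in electronic energy, moves the barrier, counted from the reactant at its lowest located minimum, by 0.4 kcal/mol, which counts as about the same. Toluene is the other test: going from the gas phase to a conductor-like polarizable continuum model of toluene at B3LYP-D3(BJ)/def2-SVP, in electronic energy, moves the barrier, counted from the reactant at its lowest located minimum, by 0.2 kcal/mol, which counts as about the same.

Next come the distances, and a stretched bond needs a reference. The two ends of the path supply it, with H9-C9 at 1.11 Å at the reactant end of the path. The opposite end has H9-C3 at 1.11 Å at the product end of the path. What happens to the hydrogen in between? The optimised structure has H9-C3 at 1.37 Å at the transition state. The forecast of 1.45 Å for H9-C3 came out 0.08 Å too long, which counts as a hit. Across the hydrogen, the same structure has H9-C9 at 1.38 Å. The forecast of 1.45 Å for H9-C9 came out 0.07 Å too long, which counts as a hit. Set side by side, H9-C3 at the transition state, 1.37 Å, and H9-C9, 1.38 Å, are about the same.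

Distances alone leave open how far the bonding has moved, and a further measure is needed. By bond order is meant the Wiberg bond order in the IAO basis, by charge the IAO charge, at B3LYP-D3(BJ)/def2-SVP. Does charge shift during the passage? The migrating hydrogen offers H9 with a charge of 0.14 e at the reactant end of the path and H9 with a charge of 0.16 e at the transition state. The carbon it leaves has C9 with a charge of -0.38 e at the reactant end of the path and C9 with a charge of -0.33 e at the transition state. The carbon it reaches has C3 with a charge of -0.27 e at the reactant end of the path and C3 with a charge of -0.33 e at the transition state.

What of the carbon skeleton? Along the chain the calculation shows C9-C11 with a bond order of 1.36, C7-C8 with a bond order of 1.37 and C4-C6 with a bond order of 1.45. The remaining three carry C11-C7 with a bond order of 1.46, C8-C4 with a bond order of 1.38 and C6-C3 with a bond order of 1.36.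

Where, then, does the saddle point stand between the two ends? The bonds to the hydrogen show H9-C3 with a bond order of 0.46 and H9-C9 with a bond order of 0.45. H9-C3 has covered 49% of the way to its product bond order. H9-C9 has covered 52% of the way to its product bond order. At the transition state, H9-C9 and H9-C3 are about equally far along. The two forming and breaking bonds have made 51% of their change in bond order on average at the transition state. For the whole set of changes the computed structure has a synchronicity of 0.97 at the transition state. As to the shape of the path, the path runs in one stage. The blind forecast that the transition state would be central holds: this is a central transition state.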